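Start with what you can read off the drawing, `C[CH2:1][OH:3].CCC/[CH:9]=[N:4]/C>>C[CH:1]=[O:3].CCC[CH2:9][NH:4]C`: C1 carries a methyl group and the hydroxyl oxygen O3, C9 carries a propyl group, and N4 carries a methyl group. What has to change? H1-C1 breaks, O3-H3 breaks, H1-C9 forms and H3-N4 forms, while C1-O3 rises to a double bond and C9-N4 drops to a single bond.

The step drawn here, read from left to right, is an uncatalysed transfer of two hydrogens from an alcohol to an imine.

How high should that climb be, judging from the structures alone? The forecaster pictured one concerted motion of both hydrogens. The forecaster reasoned that with no metal or acid present the transition state would carry considerable charge separation. It expected the propyl group on C9 and the methyl group on N4 to make the imine a somewhat poorer hydride acceptor. It thought the nitrogen lone pair taking the proton would partly offset this. For the overall energy the forecaster compared the two halves. It reasoned that reducing the imine would release about what oxidising the alcohol would cost. It expected these terms to nearly cancel and to leave the products slightly below the reactants.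

Now to the calculation. The level is ωB97M-V/def2-TZVP//B3LYP-D3(BJ)/def2-SVP in the gas phase, the energies are given in electronic energy and a barrier is counted from the separated molecules, unless something else is named. Where does the climb come out? The calculation gives a barrier of 29.2 kcal/mol at ωB97M-V/def2-TZVP//B3LYP-D3(BJ)/def2-SVP in the gas phase, in electronic energy, above the separated molecules. The blind forecast of 40.0 kcal/mol for the barrier in electronic energy above the separated molecules at ωB97M-V/def2-TZVP//B3LYP-D3(BJ)/def2-SVP in the gas phase came out 10.8 kcal/mol too high.

From where do you count? Move the zero and you get a barrier of 37.8 kcal/mol at ωB97M-V/def2-TZVP//B3LYP-D3(BJ)/def2-SVP in the gas phase, in electronic energy, above the complex of the two partners. How far apart do the two zeros lie? Counted from the complex of the two partners the barrier in electronic energy at B3LYP-D3(BJ)/def2-SVP in the gas phase is 12.7 kcal/mol higher than counted from the separated molecules. One caution: in a basis of this size each partner borrows the other's basis functions once the two are close, which lowers the complex and the transition state by a few kcal/mol against the separated molecules (basis-set superposition).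

Now hold the geometries still and change the method. Keeping the structures of the saddle point and of the minima on both sides as B3LYP-D3(BJ)/def2-SVP gave them, the barrier in electronic energy above the separated molecules in the gas phase is 19.5 kcal/mol at B3LYP-D3(BJ)/def2-SVP, 26.8 kcal/mol at B3LYP/6-31G(d), 24.0 kcal/mol at B3LYP-D3(BJ)/def2-TZVP, 27.0 kcal/mol at ωB97X-D/def2-TZVP and 29.2 kcal/mol at ωB97M-V/def2-TZVP. Take the shifts one at a time. Going from B3LYP-D3(BJ)/def2-SVP to B3LYP-D3(BJ)/def2-TZVP//B3LYP-D3(BJ)/def2-SVP, in electronic energy in the gas phase, raises the barrier, counted from the separated molecules, by 4.5 kcal/mol. Next, going from B3LYP-D3(BJ)/def2-SVP to B3LYP/6-31G(d)//B3LYP-D3(BJ)/def2-SVP, in electronic energy in the gas phase, raises the barrier, counted from the separated molecules, by 7.3 kcal/mol. Then, going from B3LYP-D3(BJ)/def2-SVP to ωB97X-D/def2-TZVP//B3LYP-D3(BJ)/def2-SVP, in electronic energy in the gas phase, raises the barrier, counted from the separated molecules, by 7.5 kcal/mol.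

What about a surrounding medium? Going from the gas phase to a conductor-like polarizable continuum model of acetonitrile at B3LYP-D3(BJ)/def2-SVP, in electronic energy, moves the barrier, counted from the separated molecules, by 0.6 kcal/mol: the two values count as about the same. Going from the gas phase to the SMD (solvation model based on density) continuum model of acetonitrile at B3LYP-D3(BJ)/def2-SVP, in electronic energy, moves the barrier, counted from the separated molecules, by 0.5 kcal/mol: the two values count as about the same. Going from the gas phase to a conductor-like polarizable continuum model of toluene at B3LYP-D3(BJ)/def2-SVP, in electronic energy, moves the barrier, counted from the separated molecules, by 0.4 kcal/mol: the two values count as about the same. Going from the gas phase to the SMD (solvation model based on density) continuum model of toluene at B3LYP-D3(BJ)/def2-SVP, in electronic energy, moves the barrier, counted from the separated molecules, by 0.3 kcal/mol: the two values count as about the same.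

Where does the step lead? The two sides show a -4.2 kcal/mol reaction energy at ωB97M-V/def2-TZVP//B3LYP-D3(BJ)/def2-SVP in the gas phase, in electronic energy, between the separate, relaxed molecules of the two sides. The blind forecast of -3.0 kcal/mol for the reaction energy in electronic energy between the separate, relaxed molecules of the two sides at ωB97M-V/def2-TZVP//B3LYP-D3(BJ)/def2-SVP in the gas phase came out 1.2 kcal/mol too high, which counts as a hit. The path's ends show a 0.4 kcal/mol reaction energy at ωB97M-V/def2-TZVP//B3LYP-D3(BJ)/def2-SVP in the gas phase, in electronic energy, between the minima at the two ends of the path. You also find a 1.2 kcal/mol reaction energy at B3LYP-D3(BJ)/def2-SVP in the gas phase, in electronic energy, between the minima at the two ends of the path.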